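`CC(C)(C)O[C:5](=[CH2:9])[CH2:8][Se@@:4](C)=[O:2]>>CC(C)(C)O[C:5]([CH2:9][O:2][Se:4]C)=[CH2:8]`

`C[Se@:4]([CH2:8][C:5](c1ccoc1)=[CH2:9])=[O:2]>>C[Se:4][O:2][CH2:9][C:5](c1ccoc1)=[CH2:8]`

The pair shown is made of two reactions of a single class: each time, from left to right as drawn, a [2,3]-sigmatropic rearrangement of an allylic sulfoxide or selenoxide (the Mislow-Evans type).

Both reactions share one frame. On the left-hand side of each stands an allylic selenoxide: Se4 carries a methyl group and a double bond to O2, and it is joined through the methylene carbon C8 to C5, which has a double bond to the terminal methylene carbon C9. On the right-hand side of each stands an isomer of that molecule, with the chain Se4-O2-C9-C5 and with C8 as the terminal methylene carbon. In both members, C9-O2 forms and C8-Se4 breaks. As drawn, C5-C8 rises to a double bond, C9-C5 drops to a single bond and Se4-O2 drops to a single bond. The one group that is changed stands on C5 on each side of each reaction: in the tert-butoxy member it is a tert-butoxy group, bonded through its oxygen, and in the 3-furyl member a 3-furyl group, bonded through a ring carbon. C5 is itself an atom of C5-C8 and C9-C5, and it is next to C8 and C9, the carbon atoms of the bond that breaks and the bond that forms.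

A difference of 1.0 kcal/mol or less is too close to call; above that, the lower reaction energy is the more negative or less positive one; right-hand side less left-hand side, taken between the reactant and the product, each at its lowest located minimum: that is either member's reaction energy; only the kind of energy changes; level and medium stay B3LYP-D3(BJ)/def2-SVP and the gas phase; reactants and products keep the structures optimised at B3LYP-D3(BJ)/def2-SVP, where their harmonic frequencies are computed as well; the conditions behind a free energy are an ideal gas at 1 atm for each molecule, and 298.15 K. The tert-butoxy member's reaction energy in electronic energy amounts to -16.8 kcal/mol, the 3-furyl member's to -19.1 kcal/mol; the two differ by 2.3 kcal/mol, with the 3-furyl member the lower. In free energy the reaction energy of the tert-butoxy member is -16.3 kcal/mol and that of the 3-furyl member -18.6 kcal/mol; the 3-furyl member's reaction energy is the lower of the two, by 2.3 kcal/mol. The 3-furyl member's reaction energy less the tert-butoxy member's equals the energy of an exchange on paper, in which the 3-furyl member's reaction runs forwards and the tert-butoxy member's backwards. Between electronic energy and free energy the shifts in reaction energy are +0.5 kcal/mol for the tert-butoxy member, +0.5 kcal/mol for the 3-furyl member: the difference stays at -2.3 kcal/mol, the same to the tenth. Within the class (66 counted pairs from 59 reactions), signs aside, the median is 0.5 kcal/mol for a reaction energy's shift and 0.5 kcal/mol for a difference's change, and 0.9 kcal/mol bounds the change in eight pairs out of ten; of 39 pairs with a lower member in electronic energy, that member is still the lower in free energy in 33, the other one in none, and the call is too close in 6; this pair was itself counted for the class. On a further pair from this class, estimate the difference in free energy by the one in electronic energy; eight times out of ten the two lie within 0.9 kcal/mol; of the 39 ranked pairs the ranking survives in 33; in this class one reaction energy alone shifts no more than a difference changes: 0.5 kcal/mol against 0.5 kcal/mol in the median; the counts compare one setting with the other and give no verdict on the harmonic treatment. The rule holds exactly here: the difference is the same to the tenth at both settings; and the 3-furyl member keeps the lower reaction energy from electronic energy to free energy.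

How often such an estimate holds was counted on some computed cases of the class; for further cases it may hold less often.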